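The forecaster could see the structures of the two sides, the bonds that change, the level of theory and the medium. It could see no number from the calculation. Drawn with labels on the reacting atoms, the step is `CC(=O)[N:8]1[CH:1]=[C:6](C#N)[CH2:3]1>>CC(=O)/[N:8]=[CH:1]/[C:6](C#N)=[CH2:3]`.

The step drawn here, read from left to right, is a ring opening of N-acyl-2-azetines to N-acyl-1-azadienes.

What does the drawing say? The reactant holds a four-membered ring. Its members are N8, C1, C6 and C3. C1 and C6 share the double bond, C6 carries the cyano group, N8 carries the acetyl group, and C3 is a methylene joined to both C6 and N8. On the right the chain is open: N8-C3 breaks, N8-C1 rises to a double bond, C6-C3 rises to a double bond, and C1-C6 drops to a single bond.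

How high should the barrier be? The forecaster reasoned that the acetyl group would draw the nitrogen lone pair into its carbonyl and damp the push into the breaking bond. It reasoned that this ring would still open more easily than an all-carbon ring, because a nitrogen-carbon bond should be weaker and more polarizable than a carbon-carbon bond. The forecaster thought that the heteroatom would also ease the twisting of the ring. The cyano group was expected to help as well, since a pi-accepting group on the central carbon should stabilize the electron density spreading over the opening chain. The forecaster judged that the balance of damping and help would give one definite barrier.

How far should N8-C3 stretch, and where should the saddle point lie? The forecaster reasoned that the twisting motion would demand a stretched breaking bond before the new pi bonds could become effective. It concluded that the transition state would be central along the twisting coordinate.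

The energies come next. Barriers are counted from the reactant at its lowest located minimum; unless something else is named they are given in electronic energy, in the gas phase, at ωB97M-V/def2-TZVP//B3LYP-D3(BJ)/def2-SVP. Between the two ends of the step, the calculation places a -7.6 kcal/mol reaction energy in electronic energy between the separate, relaxed molecules of the two sides at ωB97M-V/def2-TZVP//B3LYP-D3(BJ)/def2-SVP in the gas phase. On the way, the path crosses a barrier in electronic energy above the reactant at its lowest located minimum at ωB97M-V/def2-TZVP//B3LYP-D3(BJ)/def2-SVP in the gas phase that comes to 37.3 kcal/mol. The blind forecast of 27.0 kcal/mol for the barrier in electronic energy above the reactant at its lowest located minimum at ωB97M-V/def2-TZVP//B3LYP-D3(BJ)/def2-SVP in the gas phase was 10.3 kcal/mol too low.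

Does anything interrupt the path? The path runs in one stage, through a saddle point with a single imaginary frequency of 620i cm-1.

How long is the breaking bond there? The optimised structures have N8-C3 measuring 1.48 Å at the reactant end of the path and N8-C3 measuring 2.06 Å at the transition state. The forecast of 2.05 Å for N8-C3 was 0.01 Å too short, which counts as a hit.

What does the transition state look like? The charges are IAO charges and the bond orders are of Wiberg's kind, in the IAO basis, at B3LYP-D3(BJ)/def2-SVP. On the nitrogen, the calculation sets a charge of -0.15 e on N8 at the reactant end of the path beside a charge of -0.23 e on N8 at the transition state. On the methylene carbon, it sets a charge of -0.11 e on C3 at the reactant end of the path beside a charge of -0.09 e on C3 at the transition state. The breaking bond stands at an N8-C3 bond order of 0.54. The other three bonds show an N8-C1 bond order of 1.48, a C6-C3 bond order of 1.29 and a C1-C6 bond order of 1.37. N8-C3 has made 48% of its change in bond order. The blind forecast that the transition state would be central holds: the saddle point is central.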